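`C/[C:2](=[N:8]\O)[NH:6][C:7](N)=O`

Reading the drawing for the groups at the reacting atoms: C2 carries a methyl group and two nitrogens, and C7 is a carbonyl carbon with an amino group: `C/[C:2](=[N:8]\O)[NH:6][C:7](N)=O>>[H]/[N:6]=[C:2](\C)[N:8](O)[C:7](N)=O`. A carbon-nitrogen bond forms, a carbon-nitrogen bond breaks, a carbon-nitrogen single bond becomes a double bond and a carbon-nitrogen double bond becomes a single bond: this pattern the step shares with the other members of its class, steps that start from one molecule, all from a public data set, all recomputed at one level. In the steps of one class the same bonds change and the same ones share an atom; the members have at most 9 non-hydrogen atoms.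

The reactant is a single open-chain molecule. C2 is double-bonded to N8 and single-bonded to N6. N8 bears a hydroxyl group. N6 bears one hydrogen and links C2 to C7. C7 has three neighbours: N6, its carbonyl oxygen and the nitrogen of its amino group. N6 and N8 both sit on C2, one atom apart, and the whole step happens on this short stretch of chain. The carbonyl unit, meaning C7 with its oxygen and amino group, changes nitrogen: C7-N8 forms and N6-C7 breaks. In the same step, C2-N8 drops to a single bond and N6-C2 rises to a double bond. At the saddle point the reacting atoms C2, N6, C7 and N8 form a ring of four atoms. In the product, N6 bears only its hydrogen beside the new double bond to C2, and N8 now carries three groups: C2, C7 and the hydroxyl group.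

In this class one molecule passes through the saddle point; its barriers here are measured from the minimum at the reactant end of the path, at B3LYP-D3(BJ)/def2-SVP, on that level's own geometries and harmonic frequencies, the gas ideal at 1 atm, 298.15 K. A Gibbs free energy of activation adds to the electronic barrier the changes in zero-point energy, thermal enthalpy and, times minus the temperature, entropy. This step has an electronic barrier of 54.6 kcal/mol; in free energy it stands at 52.8 kcal/mol: a correction of -1.8 kcal/mol. Four in five of 76 counted steps of the class show a correction from -3.2 kcal/mol to -0.7 kcal/mol, median -1.8 kcal/mol; this step's correction lies inside that range. Taking 1.8 kcal/mol off the electronic barrier of each of these steps gave the one in free energy to within 1.4 kcal/mol in at least four cases in five: the margin to keep. On this step the rule predicts 52.8 kcal/mol, the calculation finds 52.8 kcal/mol, 0.0 kcal/mol away, inside the margin.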